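What does somebody think on seeing these two molecules side by side? The forecaster thought of an insertion: it pictured the alkene of one molecule pushing into a single bond of the other. The structures as drawn are `C=[C:5](C)[CH:4]=O` and `[CH2:3]=[CH:8]C`, and the product is `C=[C:5](C)[C@@H:8](C)[CH2:3][CH:4]=O`. To fix the names, partner A is `C=[C:5](C)[CH:4]=O`, which bears C4 and C5, and partner B is `[CH2:3]=[CH:8]C`, which bears C3 and C8. In the drawn reaction C5-C4 breaks, C4-C3 forms and C5-C8 forms, and the reacting atoms make a ring of four atoms at the transition state.

How high should the barrier be? The forecaster reasoned that a four-centre step of this kind would be disfavoured by orbital symmetry, so that the barrier should be very high. It reasoned further that breaking C5-C4 would cost the conjugation between the aldehyde group and the neighbouring double bond. The forecaster thought that the carbonyl group could steady some radical character on C4, which it expected to keep the barrier from going higher still.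

Where should the saddle point lie? The forecaster expected a gain of one sigma bond for one pi bond, and it expected the reaction to release energy. It nevertheless judged that so forbidden a barrier would put the transition state midway along the path. The forecaster concluded that C5-C4 should be strongly stretched there, and that C4-C3 should be slightly longer than that.

What has to be known before anything else? The geometry at the saddle point, bond by bond. The breaking bond starts with C5-C4 measuring 1.49 Å at the reactant end of the path, and the optimised structure has C5-C4 measuring 1.72 Å at the transition state. On this stretch, the forecast of 2.10 Å for C5-C4 came out 0.38 Å too long. The next question is how close the aldehyde carbon has come to the methylene end of partner B. The calculation finds C4-C3 measuring 1.66 Å, against C4-C3 measuring 1.51 Å at the product end of the path. The blind forecast of 2.15 Å for C4-C3 at the transition state came out 0.49 Å too long. The remaining contact of the ring appears as C5-C8 measuring 2.11 Å.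

Lengths alone do not tell how much bonding there is, and a second yardstick is needed: bond orders are Wiberg bond orders in the IAO basis and charges are IAO charges, at B3LYP-D3(BJ)/def2-SVP. By that yardstick C4-C3 has made 75% of its change in bond order at the transition state, while C5-C8 has made 34% of its change in bond order. For the breaking bond, C5-C4 has made 33% of its change in bond order. Averaged over the ring, the three forming and breaking bonds have made 47% of their change in bond order on average. As to the place of the saddle point on the path, the blind forecast that the transition state would be central holds: the saddle point is central.

What does it cost to reach this geometry? A convention comes before any energy: barriers are counted from the separated molecules; unless something else is named they are given in electronic energy, in the gas phase, at ωB97M-V/def2-TZVP//B3LYP-D3(BJ)/def2-SVP. Which molecule pays for the bending? Computed separately, the electronic distortion energy of partner B at B3LYP-D3(BJ)/def2-SVP in the gas phase, 19.5 kcal/mol, is smaller than that of partner A, 44.4 kcal/mol. What the two bent molecules get back from each other is an electronic interaction energy of -2.9 kcal/mol between the two distorted partners at the transition state at B3LYP-D3(BJ)/def2-SVP in the gas phase. At the level of the geometry this comes out as a 61.1 kcal/mol barrier in electronic energy above the separated molecules at B3LYP-D3(BJ)/def2-SVP in the gas phase. The refined single point yields a 66.1 kcal/mol barrier in electronic energy above the separated molecules at ωB97M-V/def2-TZVP//B3LYP-D3(BJ)/def2-SVP in the gas phase. Set against that number, the blind forecast of 58.0 kcal/mol for the barrier in electronic energy above the separated molecules at ωB97M-V/def2-TZVP//B3LYP-D3(BJ)/def2-SVP in the gas phase came out 8.1 kcal/mol too low.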